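`C[C:3](C)=[O+:5][O-:6].[OH2:4]>>C[C:3](C)([O:5][OH:6])[OH:4]`

`FC(F)(F)C[C:3](CC(F)(F)F)=[O+:5][O-:6].[OH2:4]>>FC(F)(F)C[C:3](CC(F)(F)F)([O:5][OH:6])[OH:4]`

One class holds both reactions shown: taken from left to right as drawn, either one is an addition of the O-H bond of a single water or alcohol molecule across a carbonyl oxide, computed in the gas phase.

Single change between the two: the hydrogen member has two methyl groups on C3, and in the trifluoromethyl member one hydrogen on each of those methyl carbons is replaced by a trifluoromethyl group, which turns them into two methylene carbons. Left-hand side, both members: a carbonyl oxide and a separate water molecule. In the carbonyl oxide, C3 is doubly bonded to O5, O5 is singly bonded to O6, O5 has a formal plus and O6 a formal minus. The water is O4 with H4 and its second hydrogen. Right-hand side, both members: one neutral molecule, with C3 carrying the hydroxyl oxygen O4 and the chain running O5, O6, H4. New bonds on the right: C3-O4 and O6-H4. Gone: O4-H4. C3-O5 drops to a single bond, and both formal charges disappear. Note for later on position: each trifluoromethyl group stands on a methylene carbon, and that methylene carbon is the neighbour of C3. Each trifluoromethyl carbon lies two bonds from C3, on both sides of that reaction.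

Neither the kind of energy nor the medium changes: each number is an electronic reaction energy in the gas phase; right-hand side less left-hand side, taken between the separate, relaxed molecules of the two sides: that is either member's reaction energy; reaction energies are ranked with their signs, the more negative being the lower, and not ranked at 1.0 kcal/mol or less apart; at neither level is a structure relaxed again: reactants and products stand as optimised at B3LYP-D3(BJ)/def2-SVP.

The hydrogen member has a reaction energy of -44.1 kcal/mol at B3LYP-D3(BJ)/def2-SVP, the trifluoromethyl member one of -49.6 kcal/mol; the difference comes to 5.5 kcal/mol, and the lower value belongs to the trifluoromethyl member.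

For the reaction energy at ωB97M-V/def2-TZVP the calculation returns -42.4 kcal/mol for the hydrogen member and -47.0 kcal/mol for the trifluoromethyl member, so that the trifluoromethyl member lies 4.6 kcal/mol lower.

The difference, the trifluoromethyl member's reaction energy less the hydrogen member's, is what a formal exchange would cost or give: the trifluoromethyl member's reaction forwards together with the hydrogen member's backwards.

The step from B3LYP-D3(BJ)/def2-SVP to ωB97M-V/def2-TZVP changes the reaction energy of the hydrogen member by +1.7 kcal/mol and that of the trifluoromethyl member by +2.6 kcal/mol; with its sign, the difference is -5.5 kcal/mol before and -4.6 kcal/mol after the change, 0.9 kcal/mol apart.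

In this class, where 132 pairs of 95 reactions are counted, signs aside, the median is 1.4 kcal/mol for a reaction energy's shift and 1.2 kcal/mol for a difference's change, and 1.9 kcal/mol bounds the change in eight pairs out of ten; ranking is possible at B3LYP-D3(BJ)/def2-SVP for 87 pairs: at ωB97M-V/def2-TZVP the ranking comes out the same in 73, opposite in 1, too close to call in 13; that count includes this pair.

Given a further pair from this class, no correction is applied: the difference at B3LYP-D3(BJ)/def2-SVP is taken over at ωB97M-V/def2-TZVP, and eight times out of ten that misses by 1.9 kcal/mol or less; of the 87 ranked pairs the ranking survives in 73; for a single reaction energy the median shift is 1.4 kcal/mol, above the difference's 1.2 kcal/mol yet under two times that; whether either level is right in itself, these counts do not say.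

Held against that rule, this pair's difference changes by 0.9 kcal/mol, within the rule's 1.9 kcal/mol; the ranking is the same both times: the trifluoromethyl member lies lower at B3LYP-D3(BJ)/def2-SVP and at ωB97M-V/def2-TZVP.

How often such an estimate holds was counted on some computed cases of the class; for further cases it may hold less often.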